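`C/[N:7]=[CH:8]/[CH:4]=[C:3](/C1CC1)[CH3:5]`

Let us start with what the drawing gives us. The imine nitrogen N7 carries a methyl group, and its neighbour C8 carries a single hydrogen. C4 bridges C8 to C3, and C3 carries a cyclopropyl ring and the methyl carbon C5, which holds H5 among its three hydrogens.

We write the step on the board: `C/[N:7]=[CH:8]/[CH:4]=[C:3](/C1CC1)[CH3:5]>>C[NH:7]/[CH:8]=[CH:4]\[C:3](C1CC1)=[CH2:5]`.

The step drawn here, read from left to right, is a [1,5] sigmatropic shift of hydrogen from a methyl group, cis to the imine carbon and facing the lone pair of nitrogen, to the nitrogen of a 1-azadiene, giving a dienamine.

Reading across the arrow, H5 moves from C5 to N7: H5-C5 breaks and H5-N7 forms. In the same step C3-C4 drops to a single bond, C8-N7 drops to a single bond, C5-C3 rises to a double bond and C4-C8 rises to a double bond. The cyclopropyl ring stays on C3 on both sides of the arrow, and the methyl group stays on N7.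

The saddle point and the minima on both sides are optimised at B3LYP-D3(BJ)/def2-SVP. We keep those geometries, and every other level on our board is a single point on them. What stands open is this. How high is the barrier at the geometry's own level? What does each other level give, if we take one functional after another and one basis set after another? And how far do the numbers differ from level to level?

Energies are given in electronic energy at B3LYP-D3(BJ)/def2-SVP in the gas phase and a barrier is counted from the reactant at its lowest located minimum, unless something else is named.

We begin with the geometry's own level, where the calculation has a 25.2 kcal/mol barrier in electronic energy above the reactant at its lowest located minimum at B3LYP-D3(BJ)/def2-SVP in the gas phase. Keeping the functional and changing the basis set, we write down a 27.9 kcal/mol barrier in electronic energy above the reactant at its lowest located minimum at B3LYP-D3(BJ)/def2-TZVP//B3LYP-D3(BJ)/def2-SVP in the gas phase. Back on the original basis set with a second functional, the step shows a 23.4 kcal/mol barrier in electronic energy above the reactant at its lowest located minimum at PBE0-D3(BJ)/def2-SVP//B3LYP-D3(BJ)/def2-SVP in the gas phase. A third functional on that basis set brings a 26.6 kcal/mol barrier in electronic energy above the reactant at its lowest located minimum at ωB97X-D/def2-SVP//B3LYP-D3(BJ)/def2-SVP in the gas phase. That third functional with the other basis set gives the step a 29.2 kcal/mol barrier in electronic energy above the reactant at its lowest located minimum at ωB97X-D/def2-TZVP//B3LYP-D3(BJ)/def2-SVP in the gas phase.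

The product end of the step gets a column of its own, in the same order. We start with a 3.8 kcal/mol reaction energy in electronic energy between the reactant and the product, each at its lowest located minimum at B3LYP-D3(BJ)/def2-SVP in the gas phase. Next to it goes a 4.9 kcal/mol reaction energy in electronic energy between the reactant and the product, each at its lowest located minimum at B3LYP-D3(BJ)/def2-TZVP//B3LYP-D3(BJ)/def2-SVP in the gas phase. The second functional contributes a 3.4 kcal/mol reaction energy in electronic energy between the reactant and the product, each at its lowest located minimum at PBE0-D3(BJ)/def2-SVP//B3LYP-D3(BJ)/def2-SVP in the gas phase. The third one contributes a 3.7 kcal/mol reaction energy in electronic energy between the reactant and the product, each at its lowest located minimum at ωB97X-D/def2-SVP//B3LYP-D3(BJ)/def2-SVP in the gas phase. The last entry in the column is a 5.0 kcal/mol reaction energy in electronic energy between the reactant and the product, each at its lowest located minimum at ωB97X-D/def2-TZVP//B3LYP-D3(BJ)/def2-SVP in the gas phase.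

Now we return to the barriers and write each one against the geometry's own level, keeping the order of levels we have used so far. For the change of basis set, with B3LYP-D3(BJ)/def2-SVP as the reference, B3LYP-D3(BJ)/def2-TZVP//B3LYP-D3(BJ)/def2-SVP gives a barrier, counted from the reactant at its lowest located minimum, that is 2.7 kcal/mol higher, in electronic energy in the gas phase. For the second functional, with B3LYP-D3(BJ)/def2-SVP as the reference, PBE0-D3(BJ)/def2-SVP//B3LYP-D3(BJ)/def2-SVP gives a barrier, counted from the reactant at its lowest located minimum, that is 1.8 kcal/mol lower, in electronic energy in the gas phase. For the third functional, with B3LYP-D3(BJ)/def2-SVP as the reference, ωB97X-D/def2-SVP//B3LYP-D3(BJ)/def2-SVP gives a barrier, counted from the reactant at its lowest located minimum, that is 1.4 kcal/mol higher, in electronic energy in the gas phase. Our last entry on the board belongs to that third functional with the other basis set: with B3LYP-D3(BJ)/def2-SVP as the reference, ωB97X-D/def2-TZVP//B3LYP-D3(BJ)/def2-SVP gives a barrier, counted from the reactant at its lowest located minimum, that is 4.0 kcal/mol higher, in electronic energy in the gas phase.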